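`C/[CH:2]=[CH:10]/C.Fc1c(F)c(F)c([C:4](=[O:1])[O:8][OH:7])c(F)c1F`

What changes in the transfer of oxygen to the alkene when the group on C4 goes from 4-chlorophenyl to pentafluorophenyl?

That is a good question to take slowly, and we start from the drawing. The pentafluorophenyl member is `C/[CH:2]=[CH:10]/C.Fc1c(F)c(F)c([C:4](=[O:1])[O:8][OH:7])c(F)c1F>>C[C@@H:2]1[C@@H:10](C)[O:7]1.Fc1c(F)c(F)c([C:4]([OH:1])=[O:8])c(F)c1F`. The 4-chlorophenyl member is the same reaction with `Clc1ccc([C:4](=[O:1])[O:8][OH:7])cc1` as the partner of the alkene.

Now read the labels. C2-O7 and C10-O7 form, O7-O8 breaks, O7-H7 breaks and H7-O1 forms. In the drawing, C2-C10 and C4-O1 each drop to a single bond and O8-C4 rises to a double bond. The varied group stands on C4. That carbon gains and loses no neighbour, while each of its two oxygens, O1 and O8, is an atom that gains or loses a bond.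

This leaves three open questions. How high is the barrier in each member? How far has each bond come at the transition state? Where does each member end?

Take the barrier to begin with. Energies are given in electronic energy at ωB97M-V/def2-TZVP//B3LYP-D3(BJ)/def2-SVP in the gas phase and a barrier is counted from the separated molecules, unless something else is named. In the calculation, from the 4-chlorophenyl member to the pentafluorophenyl member the barrier in electronic energy above the separated molecules at ωB97M-V/def2-TZVP//B3LYP-D3(BJ)/def2-SVP in the gas phase goes down by 2.5 kcal/mol, from 19.5 kcal/mol to 17.0 kcal/mol.

Next come the two saddle points. Bond orders are Wiberg bond orders in the IAO basis, at B3LYP-D3(BJ)/def2-SVP. As for where they stand on the path, the transition state is early in both members.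

Begin at the oxygens beside the varied group, and so with O7-O8 and H7-O1. Which of these two has come further? At the transition state of the 4-chlorophenyl member, H7-O1 is less advanced than O7-O8, and O7-O8 is further along than H7-O1 at the transition state of the pentafluorophenyl member.

Then take O7-H7, the bond that sends the hydrogen on its way to O1. How does it stand against O7-O8? O7-O8 is further along than O7-H7 at the transition state of the 4-chlorophenyl member, and at the transition state of the pentafluorophenyl member, O7-H7 is less advanced than O7-O8.

Now move to the alkene carbons and the two new bonds to O7. Has one of them come further than the other? At the transition state of the 4-chlorophenyl member, C2-O7 and C10-O7 are about equally far along, and at the transition state of the pentafluorophenyl member, C2-O7 and C10-O7 are about equally far along.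

How does C2-O7 compare with the bond around the hydrogen? At the transition state of the 4-chlorophenyl member, C2-O7 is further along than O7-H7, and C2-O7 is further along than O7-H7 at the transition state of the pentafluorophenyl member.

Those were the facts of each member on its own. Now set the two members side by side, bond by bond. The two members are about the same in the mean share of their change in bond order that the several forming and breaking bonds have made, the share of its change in bond order that C2-O7 has made, the share of its change in bond order that C10-O7 has made, the share of its change in bond order that H7-O1 has made, the share of its change in bond order that O7-H7 has made, the share of its change in bond order that O7-O8 has made and the synchronicity, all at the transition state.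

And where does the step end? The 4-chlorophenyl member comes to a reaction energy of -53.2 kcal/mol in electronic energy between the separate, relaxed molecules of the two sides at ωB97M-V/def2-TZVP//B3LYP-D3(BJ)/def2-SVP in the gas phase for the 4-chlorophenyl member. The pentafluorophenyl member comes to a reaction energy of -53.7 kcal/mol in electronic energy between the separate, relaxed molecules of the two sides at ωB97M-V/def2-TZVP//B3LYP-D3(BJ)/def2-SVP in the gas phase for the pentafluorophenyl member. Side by side, the reaction energy in electronic energy between the separate, relaxed molecules of the two sides at ωB97M-V/def2-TZVP//B3LYP-D3(BJ)/def2-SVP in the gas phase for the 4-chlorophenyl member, -53.2 kcal/mol, and that for the pentafluorophenyl member, -53.7 kcal/mol, are about the same.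

Finally, look at the barrier once more, at the level of the geometries. The 4-chlorophenyl member has a barrier for the 4-chlorophenyl member of 9.1 kcal/mol in electronic energy above the separated molecules at B3LYP-D3(BJ)/def2-SVP in the gas phase. The pentafluorophenyl member has a barrier for the pentafluorophenyl member of 6.9 kcal/mol in electronic energy above the separated molecules at B3LYP-D3(BJ)/def2-SVP in the gas phase. The barrier in electronic energy above the separated molecules at B3LYP-D3(BJ)/def2-SVP in the gas phase for the pentafluorophenyl member, 6.9 kcal/mol, is lower than that for the 4-chlorophenyl member, 9.1 kcal/mol.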